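`C1CC1/[CH:8]=[CH:3]/[CH:7]=[CH:2]\[CH:4]=[CH2:5]`

Take the two ends of this chain and ask what each one carries. C8 bears a cyclopropyl group and one hydrogen; C5 is a methylene end with two hydrogens and no other group. Here is the step as drawn: `C1CC1/[CH:8]=[CH:3]/[CH:7]=[CH:2]\[CH:4]=[CH2:5]>>C1CC1[C@@H:8]1[CH2:5][CH:4]=[CH:2][CH:7]=[CH:3]1`. The step drawn here, read from left to right, is a 6 pi electrocyclic ring closure.

What is the reactant? You are looking at an open chain of six carbons, C8, C3, C7, C2, C4 and C5, with three double bonds in alternation: C8-C3, C7-C2 and C4-C5. How are they drawn? The C8-C3 double bond is trans, with the cyclopropyl group and C7 on opposite sides of it. The central C7-C2 double bond is cis, with C3 and C4 on the same side, and the C4-C5 double bond stands at the end of the chain. The inner atoms C3, C7, C2 and C4 each carry one hydrogen and no other group.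

Which bonds change? Read the labels across the arrow. One bond forms and none breaks: C5-C8 is the new bond, and it joins the two ends of the chain. C5-C4 drops to a single bond, and so do C2-C7 and C3-C8. C4-C2 rises to a double bond, and C7-C3 rises to a double bond.

What do you get? The product is a six-membered carbon ring. C8 now bears the cyclopropyl group, one hydrogen, C3 and C5, and it is a stereocentre, drawn as one enantiomer. C5 is now a ring methylene. The cyclopropyl group is drawn the same on both sides of the arrow.

Both barriers are electronic energies in the gas phase, counted from the reactant at its lowest located minimum, on geometries from B3LYP-D3(BJ)/def2-SVP. +1.8 kcal/mol: by so much this step's barrier moves from B3LYP-D3(BJ)/def2-SVP, 29.0 kcal/mol, to ωB97M-V/def2-TZVP, 30.8 kcal/mol. For that change the class's median is +1.8 kcal/mol over 171 steps computed alike; eight of ten lie between +1.0 kcal/mol and +3.1 kcal/mol; this step lies inside that span. In eight of ten or more of these steps the class's median, added to the barrier at B3LYP-D3(BJ)/def2-SVP, gave the barrier at ωB97M-V/def2-TZVP to within 1.3 kcal/mol: on a next step of the class computed alike allow for that much. Tried on this step: 30.8 kcal/mol expected, 30.8 kcal/mol found at ωB97M-V/def2-TZVP: off by 0.0 kcal/mol, inside the allowance.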